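Notes on `c1ccc([N-:9][N+:6]#[CH:5])cc1.C[N:1]=[C:3]=O>>C[n:1]1[cH:5][n:6][n:9](-c2ccccc2)[c:3]1=O`. The bonds to make are C5-N1 and N9-C3. Start with the left partner, `[CH:5]#[N+:6][N-:9]c1ccccc1`: C5 carries one hydrogen and a triple bond to N6, N6 bears the formal plus charge, and N6 is joined to N9, the nitrogen with the formal minus charge and the phenyl ring. The right partner is `C[N:1]=[C:3]=O`: N1 carries the methyl group and a double bond to C3, and C3 also holds the oxygen. C5 has to bond to N1, and N9 has to bond to C3. No bond is drawn as breaking outright. N1-C3 drops to a single bond, and C5-N6 is drawn triple on the left and double in `C[n:1]1[cH:5][n:6][n:9](-c2ccccc2)[c:3]1=O`. The ring of the product runs N1, C5, N6, N9, C3, with the methyl group, the phenyl ring, the oxygen and the hydrogen on C5 all kept.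

As drawn, from left to right, this step is a 1,3-dipolar cycloaddition of a nitrile imine to an isocyanate.

At the saddle point the reacting atoms form a ring of five atoms. That saddle point and the minima on both sides were optimised at B3LYP-D3(BJ)/def2-SVP, and every other level in these notes is a single point on those structures.

Open questions: how high is the barrier to closing this ring, what is the reaction energy, and how far do those two numbers differ from level to level? Here the level is B3LYP-D3(BJ)/def2-SVP in the gas phase, energies are told in electronic energy and a barrier is measured from the separated molecules, save where something else is named.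

The reference pair comes from the geometry's own level. The calculation finds a barrier of 11.0 kcal/mol above the separated molecules, in electronic energy at B3LYP-D3(BJ)/def2-SVP in the gas phase. The step as a whole comes to a reaction energy of -77.2 kcal/mol between the separate, relaxed molecules of the two sides, in electronic energy at B3LYP-D3(BJ)/def2-SVP in the gas phase. Those are the two values to hold the others against.

Now the basis set changes, one after another, on the same structures. Take the single point that yields a barrier of 10.1 kcal/mol above the separated molecules, in electronic energy at B3LYP-D3(BJ)/6-31G(d)//B3LYP-D3(BJ)/def2-SVP in the gas phase. For the whole step, the same single point has a reaction energy of -77.4 kcal/mol between the separate, relaxed molecules of the two sides, in electronic energy at B3LYP-D3(BJ)/6-31G(d)//B3LYP-D3(BJ)/def2-SVP in the gas phase. Which way does that barrier shift, and by how much? In electronic energy in the gas phase, the change from B3LYP-D3(BJ)/def2-SVP to B3LYP-D3(BJ)/6-31G(d)//B3LYP-D3(BJ)/def2-SVP moves the barrier, counted from the separated molecules, by 0.9 kcal/mol: the two values count as about the same.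

Next comes the remaining single point, with the same saddle point and the same minima. Its barrier is a barrier of 13.9 kcal/mol above the separated molecules, in electronic energy at B3LYP-D3(BJ)/def2-TZVP//B3LYP-D3(BJ)/def2-SVP in the gas phase. The whole step there stands at a reaction energy of -69.2 kcal/mol between the separate, relaxed molecules of the two sides, in electronic energy at B3LYP-D3(BJ)/def2-TZVP//B3LYP-D3(BJ)/def2-SVP in the gas phase. Same question for this barrier: which way, and by how much? In electronic energy in the gas phase, the change from B3LYP-D3(BJ)/def2-SVP to B3LYP-D3(BJ)/def2-TZVP//B3LYP-D3(BJ)/def2-SVP raises the barrier, counted from the separated molecules, by 2.9 kcal/mol.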